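Note to self, structures before anything else. The azide is the same in both reactions: `COC(=O)[N:6]=[N+:2]=[N-:7]`, with a methoxycarbonyl group on N6, N2 in the middle and N7 at the terminal end. The alkyne is `COC(=O)C[C:8]#[CH:5]` in the (methoxycarbonyl)methyl member and `CC(C)C[C:8]#[CH:5]` in the isobutyl member. In each, C5 is the terminal carbon with its hydrogen and C8 is the internal carbon with the group. Drawn out for the first member, the reaction is `COC(=O)[N:6]=[N+:2]=[N-:7].COC(=O)C[C:8]#[CH:5]>>COC(=O)C[c:8]1[n:6](C(=O)OC)[n:2][n:7][cH:5]1`. Two bonds form, N6-C8 and N7-C5, and a five-membered ring closes, giving `COC(=O)Cc1cnnn1C(=O)OC` and `COC(=O)n1nncc1CC(C)C`.

The one change is the group on C8, and C8 is an atom that gains a bond. In both members a methylene joins C8 to the rest of the group. Past that methylene, one member carries an ester group and the other an isopropyl end. Everything else is identical.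

Open questions: how high is the barrier in each member, what does each transition state look like, and where does each step end?

For the energies, unless the sentence names something else, read every energy as electronic energy at ωB97M-V/def2-TZVP on geometries from B3LYP-D3(BJ)/def2-SVP in the gas phase and every barrier as measured from the separated molecules. On the barrier, going from the (methoxycarbonyl)methyl member to the isobutyl member raises the barrier in electronic energy above the separated molecules at ωB97M-V/def2-TZVP//B3LYP-D3(BJ)/def2-SVP in the gas phase by 2.4 kcal/mol, from 17.6 kcal/mol to 20.0 kcal/mol.

Now the transition states. By bond order is meant the Wiberg bond order in the IAO basis, at B3LYP-D3(BJ)/def2-SVP. The group stands on C8. The bond to ask about is therefore N6-C8, and then N7-C5 on the terminal carbon. How far has each come, and how evenly do the two change? The two members are about the same in the mean share of their change in bond order that the two forming bonds have made, the share of its change in bond order that N6-C8 has made, the share of its change in bond order that N7-C5 has made and the synchronicity, all at the transition state. As for the place on the path, the transition state is early in both members.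

Where does each step end? In the calculation, the reaction energy in electronic energy between the separate, relaxed molecules of the two sides at ωB97M-V/def2-TZVP//B3LYP-D3(BJ)/def2-SVP in the gas phase for the (methoxycarbonyl)methyl member, -69.6 kcal/mol, is lower than that for the isobutyl member, -67.0 kcal/mol.

For the geometry calculation itself, the barrier in electronic energy above the separated molecules at B3LYP-D3(BJ)/def2-SVP in the gas phase for the (methoxycarbonyl)methyl member, 10.2 kcal/mol, is lower than that for the isobutyl member, 12.5 kcal/mol.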